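Read from the drawing `FC(F)(F)[C:1]#[N+:6][N-:9]c1ccccc1.c1coc([C:8]#[N:5])n1>>FC(F)(F)[c:1]1[n:6][n:9](-c2ccccc2)[c:8](-c2ncco2)[n:5]1`, the bonds that have to be made are C1-N5 and N9-C8, and no pair of atoms bonded on the left stands apart on the right. As drawn, from left to right, this step is a 1,3-dipolar cycloaddition of a nitrile imine to a cyano group. The nitrile imine `FC(F)(F)[C:1]#[N+:6][N-:9]c1ccccc1` has three reacting atoms in a chain: C1, joined to N6 by a triple bond, then N6, with a formal positive charge, then N9, with a formal negative charge. C1 bears a trifluoromethyl group, and N9 bears a phenyl ring. The partner `c1coc([C:8]#[N:5])n1` is an oxazole with a cyano group, C8 triple-bonded to N5, and C8 is attached to the ring carbon that stands between the ring oxygen and the ring nitrogen. The new bond C1-N5 joins the carbon end of the chain to the nitrogen of the cyano group, and the new bond N9-C8 joins the nitrogen end of the chain to the cyano carbon. In the product `FC(F)(F)[c:1]1[n:6][n:9](-c2ccccc2)[c:8](-c2ncco2)[n:5]1`, C1, N6, N9, C8 and N5 make up a five-membered triazole ring, drawn with no formal charge. C1-N6 and N5-C8, triple bonds on the left, are ring bonds on the right. The phenyl ring on N9 and the oxazole ring on C8 stand on neighbouring ring atoms, and C1, with its trifluoromethyl group, lies between N6 and N5. Every barrier is taken from the separated molecules; all barriers rest on electronic energies from B3LYP-D3(BJ)/def2-SVP; every structure stays as optimised in the gas phase; a solvent model changes the energy alone. In the gas phase this step's barrier is 3.3 kcal/mol; in a conductor-like polarizable continuum model of acetonitrile it is 5.8 kcal/mol, a shift of +2.5 kcal/mol with the change of medium. Taking the 48 counted steps of the class together, the shift of the barrier has +3.7 kcal/mol as its median and +2.2 kcal/mol to +4.7 kcal/mol as the span of eight in ten; this step is one of the counted; it lies within that span. With a further step of the class in view, the class's rule gives that step's barrier in the conductor-like model of acetonitrile as the one in the gas phase plus 3.7 kcal/mol, the margin being 1.5 kcal/mol, the span's greatest distance from the median; the margin speaks of the shift alone and leaves open whether the continuum model is right. Carried out on this step, the rule gives 3.3 kcal/mol plus 3.7 kcal/mol, that is 7.0 kcal/mol, while the conductor-like model of acetonitrile gives 5.8 kcal/mol; the gap, 1.2 kcal/mol, lies inside the margin; the barrier in the gas phase, left as it is, lies 2.5 kcal/mol from the value computed in the conductor-like model of acetonitrile.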